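Begin with what the forecaster could see: the drawn structures, the bonds that change, and the question asked. What it could not see was any number from the calculation. You have the same view, so here is the reaction: `c1(ccccc1)/C=C1\[C@@H]([N:5](CCC[CH2:6][Br:9])C2CCCCC2)c2c(cccc2)C1=O>>c1c(/C=C2/C(=O)c3ccccc3[C@@H]2[N+:5]2(CCC[CH2:6]2)C2CCCCC2)cccc1.[Br-:9]`. As drawn, the step is a displacement of bromide by an amine of the same chain, which closes a ring. Read the two sides and you find that N5-C6 forms and C6-Br9 breaks. The product carries a five-membered ring with a positively charged nitrogen, and beside it stands a bromide anion.

So how high should the barrier be? The forecaster reasoned that two neutral groups would become a cation and an anion in the gas phase. It thought the separating charges would make the step slow and the transition state late. It expected bromide to be a good leaving group and the primary carbon C6 to be easy to reach, and both should lower the barrier. The forecaster expected the alkyl groups to make the amine a reasonably strong donor. It reasoned that the groups around N5 would raise the barrier somewhat, and that the five-membered closure would bend the attack away from linear at some cost. The departing bromide should gain some stabilisation from nearby hydrogens and the positive nitrogen. The forecaster concluded with one figure for the barrier.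

And the lengths? The forecaster reasoned that a late transition state would stretch C6-Br9 strongly and leave N5-C6 longer than a finished ammonium bond. It thought the ring constraint would favour a fairly short nitrogen approach.

Now you can turn to the calculation. The neural network potential OrbMol v2 produced the geometries and energies. Values are gas-phase electronic energy, counted from the reactant-side minimum. What comes out for the step? The calculation arrives at a barrier of 31.0 kcal/mol. The blind guess of 24.0 kcal/mol for the barrier ended up 7.0 kcal/mol too low. Compare the two sides of the step, and you get a reaction energy that comes to 8.0 kcal/mol between the two end minima, the products lying together as an ion pair. The path was traced from one starting conformer.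

What about the bonds themselves? The bond orders are Wiberg values, by GFN2-xTB. Take the bond to bromine, where the calculation gives a C6-Br9 bond order of 0.51 in the transition structure. For its length, look at two pictures: the optimised structures have a C6-Br9 distance of 1.96 Å at the reactant end and C6-Br9 at 2.54 Å in the transition structure. The forecast of 2.60 Å for C6-Br9 lay 0.06 Å too long.

The forming bond comes next, and the saddle point shows an N5-C6 bond order of 0.37. As for its length, the product has N5-C6 measuring 1.52 Å in the path's last minimum, and the saddle point has N5-C6 of length 2.00 Å at the saddle point. The guess of 2.05 Å for N5-C6 came out 0.05 Å too long. The potential mimics ωB97M-V/def2-TZVPD. The reaction energy is uphill only because nothing solvates the ions in the gas phase: in a polar solvent such a ring closure runs downhill, to the ammonium salt.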